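The forecaster in this case could see the two structures, the list of bonds that change, the level and the medium; it could see no number of the calculation. Drawn with its labels, the reaction is `N[NH:5][C:1](N)(N)[CH:6](N)[NH2:3]>>N[NH:5][CH:6](N)[C:1](N)(N)[NH2:3]`. C1 carries N5 of the hydrazino group, two amino groups and C6. C6 carries N3, one further amino group, one hydrogen and C1. C1-N5 breaks and C6-N3 breaks, and in the same step C6-N5 forms and C1-N3 forms. The bond between the two carbons stays in place, and every hydrogen keeps its atom. The two nitrogens N3 and N5 simply trade carbons.

From these structures the forecaster pictured a tight four-centre arrangement with both nitrogens over the middle of the carbon-carbon bond. It reasoned that two three-centre bonds would have to be sustained at once. It judged that the nitrogen lone pairs would bridge poorly between carbons already carrying so many amino groups. The forecaster expected those amino groups to stabilise any positive character developing at either carbon. It concluded that this would pull the barrier down from that of an unsubstituted backbone. The forecaster expected the demands of the bridged geometry to work against that relief. The forecaster reasoned that reactant and product were close to mirror images in bonding, and it expected the transition state to sit near the middle of the path. It thought the hydrazino nitrogen would leave C1 somewhat more easily and arrive at C6 somewhat more weakly than a plain amino nitrogen, and it judged that these effects would cancel. It expected the breaking C1-N5 and the forming C6-N5 to be of equal length.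

The opening question is the height of the climb. For the energies that now enter, the level is ωB97M-V/def2-TZVP//B3LYP-D3(BJ)/def2-SVP in the gas phase and the energies are given in electronic energy, unless something else is named; a barrier is counted from the minimum at the reactant end of the path. With the saddle point and the minima on both sides kept as optimised at B3LYP-D3(BJ)/def2-SVP, the barrier in electronic energy above the minimum at the reactant end of the path in the gas phase comes to 86.0 kcal/mol at B3LYP-D3(BJ)/def2-SVP, 93.9 kcal/mol at M06-2X/def2-TZVP and 93.0 kcal/mol at ωB97M-V/def2-TZVP. The blind forecast of 50.0 kcal/mol for the barrier in electronic energy above the minimum at the reactant end of the path at ωB97M-V/def2-TZVP//B3LYP-D3(BJ)/def2-SVP in the gas phase lies 43.0 kcal/mol under the calculated value. For the step as a whole, the calculation places a -2.3 kcal/mol reaction energy in electronic energy between the minima at the two ends of the path at ωB97M-V/def2-TZVP//B3LYP-D3(BJ)/def2-SVP in the gas phase.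

The geometry comes next, and it starts at N5. N5 sits on C1, with C1-N5 measuring 1.49 Å at the reactant end of the path. The optimised structure of the saddle point has C1-N5 measuring 2.35 Å at the transition state. The forecast of 2.05 Å for C1-N5 is 0.30 Å shorter than the calculated value. On the other side of N5 stands C6-N5 measuring 1.99 Å. The forecast of 2.05 Å for C6-N5 is 0.06 Å longer than the calculated value and counts as a hit. The forecast that C1-N5 and C6-N5 would be of equal length does not hold: C1-N5 is the longer at the transition state. The product structure shows C6-N5 measuring 1.46 Å at the product end of the path.

N3 makes the opposite journey. The bond that N3 gives up carries C6-N3 measuring 1.45 Å at the reactant end of the path. Around N3 the saddle-point structure has C6-N3 measuring 2.04 Å at the transition state and C1-N3 measuring 2.47 Å. The product structure holds C1-N3 measuring 1.46 Å at the product end of the path. Across the two departing bonds, C6-N3 at the transition state, 2.04 Å, is shorter than C1-N5, 2.35 Å.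

Two further quantities enter at this point: the bond orders are of Wiberg's kind, in the IAO basis and the charges are IAO charges, at B3LYP-D3(BJ)/def2-SVP. On the C6 side the saddle point holds C6-N5 with a bond order of 0.44 at the transition state and C6-N3 with a bond order of 0.39. On the C1 side stand C1-N3 with a bond order of 0.11 and C1-N5 with a bond order of 0.07. The two nitrogens can be set beside their starting charges. For N5 the pair is N5 with a charge of -0.35 e at the reactant end of the path and N5 with a charge of -0.53 e at the transition state. For N3 it is N3 with a charge of -0.56 e at the reactant end of the path and N3 with a charge of -0.78 e at the transition state.

The motion across the barrier comes with a single imaginary frequency of 676i cm-1. Of the stretching of the four forming and breaking bonds in the imaginary mode, C6-N5 makes up 52%, and of the stretching of the four forming and breaking bonds in the imaginary mode, C6-N3 makes up 45%. For the C1 side, of the stretching of the four forming and breaking bonds in the imaginary mode, C1-N3 makes up 2%, and of the stretching of the four forming and breaking bonds in the imaginary mode, C1-N5 makes up 1%. Along the path the bonds change in one stage. In sequence, along the path C1-N5 changes before C6-N3, and along the path C6-N3 changes before C1-N3.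

The remaining question is how far each bond has travelled. C1-N5 has covered 95% of the way to its product bond order at the transition state, and C1-N3 has covered 8% of the way to its product bond order. C6-N3 has covered 63% of the way to its product bond order, and C6-N5 has covered 43% of the way to its product bond order. The four forming and breaking bonds have made 52% of their change in bond order on average. The blind forecast that the transition state would be central holds: the transition state is central.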